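What happens in this step, and what barrier goes with it?

Start with the groups at the reacting atoms, as the reaction is drawn: `CC(C)[C:7](/[CH:2]=[CH:3]\[CH:6]=[CH2:1])=[O:8]>>CC(C)[C:7]1=[CH:2][CH:3]=[CH:6][CH2:1][O:8]1`. The step drawn here, read from left to right, is a 6 pi electrocyclic ring closure.

The reactant `[CH2:1]=[CH:6]/[CH:3]=[CH:2]\[C:7](=[O:8])C(C)C` is an open-chain ketone. The carbonyl carbon C7 bears an isopropyl group and the doubly bonded oxygen O8, and its third bond runs to C2. C2 and C3 each carry one hydrogen and share a double bond, drawn with C7 and C6 on the same side of it. C6 carries one hydrogen and is double bonded to C1, a methylene end with two hydrogens. The chain therefore runs O8, C7, C2, C3, C6, C1, with three double bonds alternating with two single bonds along it. The isopropyl group is the one substituent on this chain, and it stands on C7.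

The two ends of the chain are O8 and C1. One bond forms in this step: C1-O8 is the new bond, and it closes the ring. The other five bonds that change lie along the chain. C7-O8 drops to a single bond, C3-C2 drops to a single bond, and C1-C6 drops to a single bond. C2-C7 rises to a double bond, and C6-C3 rises to a double bond. No hydrogen moves, and the bond from C7 to the isopropyl group stays as drawn.

The product `CC(C)[C:7]1=[CH:2][CH:3]=[CH:6][CH2:1][O:8]1` holds a new six-membered ring of five carbons and one oxygen, with O8 now singly bonded to both C1 and C7.

Counted from the reactant at its lowest located minimum: electronic energies, gas phase, geometries from B3LYP-D3(BJ)/def2-SVP throughout. From B3LYP/def2-SVP to B3LYP-D3(BJ)/def2-SVP this step's barrier goes from 22.6 kcal/mol to 21.2 kcal/mol: by -1.4 kcal/mol. That move has a median of -1.5 kcal/mol in its class (171 steps computed alike) and runs from -3.3 kcal/mol to -1.0 kcal/mol in eight of ten: this step lies inside that span. In eight of ten or more of these steps the class's median, added to the barrier at B3LYP/def2-SVP, gave the barrier at B3LYP-D3(BJ)/def2-SVP to within 1.8 kcal/mol: on a next step of the class computed alike allow for that much. For this step the sum is 21.1 kcal/mol and the barrier at B3LYP-D3(BJ)/def2-SVP 21.2 kcal/mol: 0.1 kcal/mol apart, within the allowance.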